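The heavy atoms of the bonds to be made and broken are all labelled in the reaction as drawn: `[H]/[N:4]=[CH:3]/[CH:9]1O[CH:6]1[CH:7](C)C>>C[C:7](C)=[CH:6]O/[CH:9]=[CH:3]\[NH2:4]`. The steps of its class are taken from two public data sets and computed anew: those in which the same pattern of bonds between the same elements forms, breaks and changes in order. One bond forms: N4-H7. Two bonds break: C7-H7 and C6-C9. The reactant is an epoxide, a three-membered ring of C6, C9 and an unlabelled oxygen. C9 carries one hydrogen and the imine carbon C3. C3 carries one hydrogen and is double-bonded to N4. N4 carries one hydrogen, drawn trans to C9 across that double bond. C6 carries one hydrogen and C7, the branching carbon of an isopropyl group. C7 carries two methyl groups and H7, the hydrogen that changes partners. The molecule is neutral, and no formal charge appears on either side of the reaction. So the isopropyl group sits on one ring carbon and the imine on the other, and H7 travels from C7 to the nitrogen at the other end of the reacting atoms. C6-C9 is the ring bond between the two carbons; both carbon-oxygen bonds of the ring stay in place. At the saddle point the reacting atoms N4, H7, C7, C6, C9 and C3 form a ring of six atoms. Three bonds change order in the same step: C7-C6 rises to a double bond, C9-C3 rises to a double bond, and N4-C3 drops to a single bond. The product is an open chain, an enol ether in which the oxygen links C6 and C9. C7 now bears its two methyl groups and the new double bond to C6, and N4 is an amino nitrogen with two hydrogens on C3. The oxygen and N4 stand cis across C9-C3 as drawn. On geometries from B3LYP-D3(BJ)/def2-SVP throughout: electronic energies in the gas phase, with barriers from the minimum at the reactant end of the path. Between M06-2X/def2-TZVP and ωB97M-V/def2-TZVP this step's barrier moves by +1.6 kcal/mol: from 38.8 kcal/mol to 40.4 kcal/mol. That move has a median of +1.7 kcal/mol in its class (41 steps computed alike) and runs from +0.6 kcal/mol to +2.3 kcal/mol in eight of ten: this step lies inside that span. What to allow for on a next step of this class computed alike: 1.1 kcal/mol around the barrier at M06-2X/def2-TZVP with the class's median added, as in eight of ten or more of these steps. This step's own sum, 40.5 kcal/mol, misses its barrier at ωB97M-V/def2-TZVP by 0.1 kcal/mol: within the allowance; taken as it is, the barrier at M06-2X/def2-TZVP misses that at ωB97M-V/def2-TZVP by 1.6 kcal/mol; this step is itself among the 41 steps counted.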